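What can be read off the drawing before any number is asked for? The reactant `C[C:1](=C(N)N)[C:9]#[CH:3]` has C1 at its centre. C1 carries a methyl group, the alkyne carbon C9, and a double bond to a carbon that bears two amino groups. C9 is triply bonded to C3, the terminal carbon with its one hydrogen. In the product `C[C@:1]1(C(N)=[NH2+])[CH:3]=[C-:9]1` a new bond C1-C3 forms, so C1, C3 and C9 make a ring of three atoms. As drawn, C9 then holds a negative formal charge, and the carbon with the two nitrogens has become a cationic unit outside the ring.

What would one make of this from the structures alone? The forecaster reasoned that the two amino groups push electrons toward C1, and that C1 would then attack the terminal alkyne carbon. It reasoned that the product should be costly, with a small unsaturated ring, a carbanion and separated charges that nothing screens in the gas phase. The forecaster concluded that the barrier should be very high. It reasoned that a transition state leading to such a product should look like that product and would therefore be late. The forecaster expected ring closure and charge separation to go on in a single stage.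

Each of these guesses needs a number, and the numbers need their conventions. On the energies: unless something else is named, an energy here is an electronic energy at B3LYP-D3(BJ)/def2-SVP in the gas phase, and a barrier is counted from the minimum at the reactant end of the path. On the bonding, the charges are IAO charges and the bond orders are of Wiberg's kind, in the IAO basis.

Where do C1 and C3 stand at the start of the stretch, and what has been paid there? The calculation gives a point close to the start: 3% into the stretch of the path in which the bonds change, the electronic energy at B3LYP-D3(BJ)/def2-SVP in the gas phase stands at 51.6 kcal/mol above the minimum at the reactant end of the path; C1-C3 is 2.22 Å long (bond order 0.10).

How high is the top? The calculation gives a 58.2 kcal/mol barrier in electronic energy above the minimum at the reactant end of the path at B3LYP-D3(BJ)/def2-SVP in the gas phase. Beside it, on the same geometry, stands a 55.8 kcal/mol barrier in electronic energy above the minimum at the reactant end of the path at ωB97M-V/def2-TZVP//B3LYP-D3(BJ)/def2-SVP in the gas phase. On the height, the blind forecast of 60.0 kcal/mol for the barrier in electronic energy above the minimum at the reactant end of the path at B3LYP-D3(BJ)/def2-SVP in the gas phase came out 1.8 kcal/mol too high, which counts as a hit.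

Where on the stretch does that top lie? According to the calculation, the transition state comes at 32% of the stretch of the path in which the bonds change. For the new bond itself, C1-C3 is half changed at 45% of that stretch. On the position, the blind forecast that the transition state would be late does not hold: judged by how far the bond changes have come, the transition state is early.

What remains to be looked at is the closed ring at the product end: the length of the new bond and the energy that stays in the molecule. There the calculation shows the following state: 99% into the stretch of the path in which the bonds change, the electronic energy at B3LYP-D3(BJ)/def2-SVP in the gas phase stands at 43.7 kcal/mol above the minimum at the reactant end of the path; C1-C3 is 1.53 Å long (bond order 0.83).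

Does anything interrupt the path between these two ends? On the course of the bond changes, the blind forecast that the path would run in one stage holds: along the path the bonds change in one stage.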